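The moving part is a single bond between aromatic rings, and I am tracking it in a pair of drawings. First drawing: `n1[c:8](-[c:1]2[c:2]([s:3]c(n2)CCC)-[c:4]2[c:5](C)ccc[cH:6]2)cc(cc1)N`, compound P, where C2-C4 joins a thiazole to a benzene ring. Second drawing: `S(=O)(=O)(N)c1cc[c:9](cc1)-[n:10]1nc[cH:14][c:13]1-[c:17]1[s:12]c(n[c:11]1[CH3:15])-c1ccccc1`, compound Q, where C17-C13 joins a thiazole to a pyrazole. Each shows the passage of two joined aromatic rings through one plane. What is alike at the axis: a thiazole stands on one side in both, its sulfur bonded directly to the axis carbon, and the same set of neighbouring groups turns up. What differs: the partner ring is a benzene in compound P and a pyrazole in compound Q, whose ring nitrogen sits beside the axis, and the methyl group stands on the benzene ring in the first and on the thiazole in the second. The neural network potential OrbMol v2 yielded energies and structures. Farther out, compound P carries a propyl chain on its thiazole and an amino group on the pyridine ring that begins at C8, while compound Q carries a phenyl ring on its thiazole and a sulfonamide group on the benzene ring that begins at C9.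

Now compound P, atom by atom. Of the four atoms beside the axis of compound P, C5 bears a methyl group, C6 bears a hydrogen, C1 bears an aryl ring and S3 is bare. In the flat form of compound P C1 lines up with C6, and S3 with C5. Which of the pair costs more to push through the plane? The measure is gas-phase electronic energy, from the starting form. The passage climbs to a saddle point 10.6 kcal/mol above the start for compound P. Each barrier comes from one starting conformer only. The twist of one ring against the other of compound P is about 85° at the outset, 3° at the top and about 65° at the finish. The group joined through C1-C8 of compound P turns as well. Where C1 of compound P passes C6, C8···H6 closes to 2.23 Å at the top. The end of compound P lies 3.6 kcal/mol above the start. The potential imitates ωB97M-V with def2-TZVPD.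

Compound Q gets the same walk. Next to the axis of compound Q, N10 bears an aryl ring, C14 bears a hydrogen, C11 bears a methyl group and S12 is bare. Going through the plane brings C11 of compound Q past C14 and S12 past N10. Its passage tops out at a saddle point 3.7 kcal/mol above the start for compound Q. The twist about C17-C13 of compound Q is about 60° at the outset, 0° at the top and about 65° at the finish. N10-C9 of compound Q turns as well on the way. Where C11 of compound Q passes C14, the nearest approach is H15···H14 at 2.25 Å. The end minus the start of compound Q is 0.1 kcal/mol, too little to call one the lower. One way over the top was computed for each molecule, and more may exist. Now the question from above gets its answer. From compound Q to compound P the barrier goes up by 6.9 kcal/mol. Back to the drawings for a last look: the propyl chain, the amino group and the sulfonamide group all sit on different frames. These are different molecules, so a gap in barrier need not come from the axis alone.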